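Notes to self, starting from the drawing: `[CH2:9]=[N+:4]=[N-:5].C[C:7]#[C:8]C1OCCO1>>C[C:7]1=[C:8](C2OCCO2)[CH2:9][N:4]=[N:5]1`. C9 is a methylene end with two hydrogens, bonded to N4, the formally positive central nitrogen, and N5 is the formally negative terminal nitrogen. On the other partner, C7 carries a methyl group and C8 carries a saturated ring of five atoms, two of them oxygen, attached through the carbon between those oxygens. As drawn, from left to right, this step is a 1,3-dipolar cycloaddition of a diazo compound to an alkyne. Two bonds form, C9-C8 and N5-C7, and in the product they close a ring of five atoms. C9-N4 drops to a single bond. C8-C7 is drawn triple on the left and double on the right. The methyl group ends up on the ring carbon bonded to N5, and the oxygen-bearing ring on the ring carbon bonded to C9.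

At the saddle point the reacting atoms form a ring of five atoms. That saddle point and the minima on both sides were optimised at B3LYP-D3(BJ)/def2-SVP, and every other level below is a single point on those geometries. So, what is open: how high is the barrier, what is the reaction energy, and how far do these numbers differ from level to level on the same structures?

What follows is electronic energy at B3LYP-D3(BJ)/def2-SVP in the gas phase, with each barrier counted from the complex of the two partners, wherever nothing else is named. For this step the calculation has a barrier that comes to 19.5 kcal/mol above the complex of the two partners, in electronic energy at B3LYP-D3(BJ)/def2-SVP in the gas phase. The whole path carries a reaction energy that comes to -48.9 kcal/mol between the minima at the two ends of the path, in electronic energy at B3LYP-D3(BJ)/def2-SVP in the gas phase.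

Start with B3LYP/6-31G(d), whose name shares its functional with the geometry's level and whose basis set is another one. Single points here give a barrier that comes to 20.2 kcal/mol above the complex of the two partners, in electronic energy at B3LYP/6-31G(d)//B3LYP-D3(BJ)/def2-SVP in the gas phase. Between the ends of the path there is a reaction energy that comes to -49.9 kcal/mol between the minima at the two ends of the path, in electronic energy at B3LYP/6-31G(d)//B3LYP-D3(BJ)/def2-SVP in the gas phase. In electronic energy in the gas phase, the change from B3LYP-D3(BJ)/def2-SVP to B3LYP/6-31G(d)//B3LYP-D3(BJ)/def2-SVP moves the barrier, counted from the complex of the two partners, by 0.7 kcal/mol: the two values count as about the same.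

Then the basis set stays and the functional changes. The saddle point now stands at a barrier that comes to 19.4 kcal/mol above the complex of the two partners, in electronic energy at M06-2X/6-31G(d)//B3LYP-D3(BJ)/def2-SVP in the gas phase. For the whole path, the calculation has a reaction energy that comes to -55.9 kcal/mol between the minima at the two ends of the path, in electronic energy at M06-2X/6-31G(d)//B3LYP-D3(BJ)/def2-SVP in the gas phase. In electronic energy in the gas phase, the change from B3LYP-D3(BJ)/def2-SVP to M06-2X/6-31G(d)//B3LYP-D3(BJ)/def2-SVP moves the barrier, counted from the complex of the two partners, by 0.1 kcal/mol: the two values count as about the same.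

Next is PBE0-D3(BJ)/def2-SVP, which has the basis set of the geometry's level. Its single points yield a barrier that comes to 18.3 kcal/mol above the complex of the two partners, in electronic energy at PBE0-D3(BJ)/def2-SVP//B3LYP-D3(BJ)/def2-SVP in the gas phase. The path as a whole comes with a reaction energy that comes to -58.2 kcal/mol between the minima at the two ends of the path, in electronic energy at PBE0-D3(BJ)/def2-SVP//B3LYP-D3(BJ)/def2-SVP in the gas phase. In electronic energy in the gas phase, the change from B3LYP-D3(BJ)/def2-SVP to PBE0-D3(BJ)/def2-SVP//B3LYP-D3(BJ)/def2-SVP lowers the barrier, counted from the complex of the two partners, by 1.2 kcal/mol.

Last comes a functional with a basis set, both of which have appeared nowhere so far. The saddle point here has a barrier that comes to 22.2 kcal/mol above the complex of the two partners, in electronic energy at ωB97X-D/def2-TZVP//B3LYP-D3(BJ)/def2-SVP in the gas phase. The two ends of the path are linked by a reaction energy that comes to -52.5 kcal/mol between the minima at the two ends of the path, in electronic energy at ωB97X-D/def2-TZVP//B3LYP-D3(BJ)/def2-SVP in the gas phase. In electronic energy in the gas phase, the change from B3LYP-D3(BJ)/def2-SVP to ωB97X-D/def2-TZVP//B3LYP-D3(BJ)/def2-SVP raises the barrier, counted from the complex of the two partners, by 2.7 kcal/mol.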